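Bonds to make in `CC(=O)/[CH:5]=[N+:6](/C)[O-:4].N#CC[CH:1]=[CH2:2]>>CC(=O)[C@@H:5]1[N:6](C)[O:4][CH2:2][C@@H:1]1CC#N`: C5-C1 and O4-C2, two new bonds between the two molecules. The step drawn here, read from left to right, is a 1,3-dipolar cycloaddition of a nitrone to an alkene. The nitrone is the left-hand molecule. Its C5 carries one hydrogen and an acetyl group and is double-bonded to N6; N6 carries a methyl group and the formal positive charge; O4, bonded to N6, carries the formal negative charge. The alkene is the right-hand molecule, which also carries a cyano group: C1 is its inner alkene carbon, with one hydrogen and a cyanomethyl group, and C2 is its methylene end. No bond is drawn as broken outright. C5-N6 drops to a single bond, and C1-C2 drops to a single bond. The product is one molecule, an isoxazolidine: a five-membered ring running O4, N6, C5, C1, C2 and back to O4. Formal charges are absent from its N6 and O4. C5 and C1 are neighbouring stereocentres of this ring, each with one hydrogen, and C2 is the ring methylene bonded to O4. The comparison is of electronic energies in the gas phase; one set of geometries, optimised at B3LYP-D3(BJ)/def2-SVP, serves both levels; reaction energies are differences between the separate, relaxed molecules of the two sides. For this step the calculation gives a reaction energy of -26.2 kcal/mol at B3LYP-D3(BJ)/def2-SVP and of -31.3 kcal/mol at ωB97M-V/def2-TZVP: the reaction energy shifts by -5.1 kcal/mol. In this class, with 482 steps counted, shifts run from -6.0 kcal/mol to -2.4 kcal/mol in eight cases of ten, with a median of -3.8 kcal/mol; this step, one of those counted, lies inside that span. As to a further step of the class, take 3.8 kcal/mol off the value at B3LYP-D3(BJ)/def2-SVP, and the result estimates that step's reaction energy at ωB97M-V/def2-TZVP, usually to within 2.2 kcal/mol (how far that span reaches from its median); it is the shift's spread that the margin measures: how near either level comes to the true value is another matter. This step by the rule: -26.2 kcal/mol less 3.8 kcal/mol comes to -30.0 kcal/mol; the value computed at ωB97M-V/def2-TZVP is -31.3 kcal/mol; the two values lie 1.3 kcal/mol apart, inside the margin.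

How often such an estimate holds was counted on some computed cases of the class; for further cases it may hold less often.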